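Let us begin with what the forecaster had on the board: the structures, the bonds that change, the level, the medium and what was asked. It had no number of the calculation. Here is the step as drawn: `COC(=O)[C:2]1=[C:8](c2ccco2)[C@H:5]2CC[C@@H:4]1[C:1]2=[O:6]>>COC(=O)[C:2]1=[CH:4]CC[CH:5]=[C:8]1c1ccco1.[C-:1]#[O+:6]`. As drawn, from left to right, this step is a cheletropic loss of carbon monoxide from a cyclic ketone to a diene.

Let us read the drawing slowly. The reactant contains a six-membered carbocycle, spanned by a bridge of one carbonyl carbon. In our labels that bridge is C1, with O6 as its oxygen, and it is bonded to the two bridgeheads C4 and C5. The ring double bond runs from C2 to C8. C2 carries the ester group and sits next to C4. C8 carries the furyl group and sits next to C5. On the right of the arrow we have carbon monoxide and a six-membered ring with a diene in it. So C5-C1 and C4-C1 break, C5-C8 and C2-C4 each rise to a double bond, C1-O6 rises to a triple bond, and C8-C2 drops to a single bond.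

What would somebody with only that drawing make of it? The forecaster reasoned that the loss of a stable small molecule and the growth of a conjugated diene would carry the step strongly downhill. It expected the ester group and the furyl group to conjugate with the forming diene and to ease the climb somewhat. For the transition state, the forecaster thought each bridgehead would gain comparable stabilization from the substituents on the two inner carbons of the diene. It reasoned that the two breaking bonds should then stretch to nearly the same extent. The forecaster expected C4-C1 to be slightly longer than C5-C1 because the ester group next to it should accept developing density a little better. The forecaster concluded from this stretching and from the driving force that the transition state would be central.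

Now we turn to the calculation. Before we write any energy on the board, we fix the convention: what follows is electronic energy at ωB97M-V/def2-TZVP on geometries from B3LYP-D3(BJ)/def2-SVP in the gas phase wherever nothing else is named, with each barrier counted from the reactant at its lowest located minimum. Between the two sides of the arrow stands a reaction energy of 11.5 kcal/mol in electronic energy between the separate, relaxed molecules of the two sides at ωB97M-V/def2-TZVP//B3LYP-D3(BJ)/def2-SVP in the gas phase. In electronic energy at this level, the step is uphill and the guess that it would run strongly downhill does not hold. Now the climb itself, the height of the saddle point that the step must cross. The calculation arrives at a barrier of 40.6 kcal/mol in electronic energy above the reactant at its lowest located minimum at ωB97M-V/def2-TZVP//B3LYP-D3(BJ)/def2-SVP in the gas phase. The blind forecast of 26.0 kcal/mol for the barrier in electronic energy above the reactant at its lowest located minimum at ωB97M-V/def2-TZVP//B3LYP-D3(BJ)/def2-SVP in the gas phase came out 14.6 kcal/mol too low.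

Next we go to the two bonds that hold C1 in place. We write up C5-C1 at 1.55 Å at the reactant end of the path, and the optimised saddle point has C5-C1 at 2.15 Å at the transition state. The forecast of 2.10 Å for C5-C1 came out 0.05 Å too short, which counts as a hit. The other bridgehead bond runs from C4-C1 at 1.54 Å at the reactant end of the path to C4-C1 at 2.08 Å at the transition state. The forecast of 2.18 Å for C4-C1 came out 0.10 Å too long, which counts as a hit. Side by side on the board, C4-C1 at the transition state, 2.08 Å, is shorter than C5-C1, 2.15 Å. The guess that C4-C1 would be the slightly longer bond does not hold.

We now bring in a second measure, and the bond orders are of Wiberg's kind, in the IAO basis and the charges are IAO charges, at B3LYP-D3(BJ)/def2-SVP. The saddle point has a bond order of 0.36 for C5-C1 at the transition state and a bond order of 0.40 for C4-C1. Around the ring we read a bond order of 1.36 for C5-C8, a bond order of 1.35 for C2-C4 and a bond order of 1.29 for C8-C2. The departing carbonyl unit carries a bond order of 2.26 for C1-O6.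

Now the charges, atom by atom, each from reactant to saddle point. The departing carbon has a charge of 0.40 e on C1 at the reactant end of the path and then a charge of 0.20 e on C1 at the transition state. At one bridgehead we note a charge of -0.16 e on C5 at the reactant end of the path and then a charge of -0.12 e on C5 at the transition state. At the other we note a charge of -0.16 e on C4 at the reactant end of the path and then a charge of -0.09 e on C4 at the transition state.

One question remains on the board: how far along the path does this saddle point lie? C5-C1 has covered 60% of the way to its product bond order, and C4-C1 has covered 56% of the way to its product bond order. The two breaking bonds have made 58% of their change in bond order on average. Comparing the two bonds, C5-C1 and C4-C1 are about equally far along at the transition state. Seen as a whole, the path has a single stage. The blind forecast that the transition state would be central holds: the saddle point is central.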